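Student: When a paper quotes a barrier for this rearrangement, how far does that number depend on the level named beside it?

Tutor: Begin with the ring of atoms in which the bonds change. In `CN(C)[C:9]([O:4][C@@H:6](C(N)=O)[CH:7]=[CH2:1])=[CH2:3]` walk from C3 to C9, on to O4, then C6, C7 and C1. That is a chain of six atoms, open between its two methylene ends, C1 and C3. In the step C3-C1 forms and O4-C6 breaks. C9-O4 rises to a double bond, and C6-C7 rises to a double bond as well. C3-C9 drops to a single bond, and so does C7-C1. What comes out is `CN(C)[C:9](=[O:4])[CH2:3][CH2:1]/[CH:7]=[CH:6]\C(N)=O`, where the dimethylamino group on C9 now belongs to an amide and the primary amide group still stands on C6. At the saddle point the reacting atoms form a ring of six atoms, in a boat shape, with the carbonyl group of the primary amide s-cis to the forming C6-C7 double bond.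

Now to your question, which needs an energy and a convention for it. For everything below, the level is B3LYP-D3(BJ)/def2-SVP in the gas phase and the energies are given in electronic energy, unless something else is named; a barrier is counted from the reactant at its lowest located minimum. The saddle point and the minima on both sides were optimised there, and every other level is a single point on those structures. How high is the climb from the reactant at the geometry's own level? The calculation finds a barrier in electronic energy above the reactant at its lowest located minimum at B3LYP-D3(BJ)/def2-SVP in the gas phase that comes to 21.2 kcal/mol. Where does the step end in energy? The same treatment yields a reaction energy of -38.9 kcal/mol in electronic energy between the separate, relaxed molecules of the two sides at B3LYP-D3(BJ)/def2-SVP in the gas phase.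

What do the other levels make of the same structures? Take the one that shares its functional name with the geometry's own level. It returns a barrier in electronic energy above the reactant at its lowest located minimum at B3LYP/6-31G(d)//B3LYP-D3(BJ)/def2-SVP in the gas phase that comes to 23.0 kcal/mol. As for the shift, set against B3LYP-D3(BJ)/def2-SVP, B3LYP/6-31G(d)//B3LYP-D3(BJ)/def2-SVP raises the barrier, counted from the reactant at its lowest located minimum, by 1.8 kcal/mol, both in electronic energy in the gas phase. For the whole step it has a reaction energy of -39.6 kcal/mol in electronic energy between the separate, relaxed molecules of the two sides at B3LYP/6-31G(d)//B3LYP-D3(BJ)/def2-SVP in the gas phase.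

Next come the two levels with the triple-zeta basis set. One of them leads to a barrier in electronic energy above the reactant at its lowest located minimum at PBE0-D3(BJ)/def2-TZVP//B3LYP-D3(BJ)/def2-SVP in the gas phase that comes to 24.9 kcal/mol. Set against B3LYP-D3(BJ)/def2-SVP, PBE0-D3(BJ)/def2-TZVP//B3LYP-D3(BJ)/def2-SVP raises the barrier, counted from the reactant at its lowest located minimum, by 3.6 kcal/mol, both in electronic energy in the gas phase. Its value for the step is a reaction energy of -38.6 kcal/mol in electronic energy between the separate, relaxed molecules of the two sides at PBE0-D3(BJ)/def2-TZVP//B3LYP-D3(BJ)/def2-SVP in the gas phase.

The remaining level supplies a barrier in electronic energy above the reactant at its lowest located minimum at ωB97M-V/def2-TZVP//B3LYP-D3(BJ)/def2-SVP in the gas phase that comes to 28.9 kcal/mol. Beside it stands a reaction energy of -36.0 kcal/mol in electronic energy between the separate, relaxed molecules of the two sides at ωB97M-V/def2-TZVP//B3LYP-D3(BJ)/def2-SVP in the gas phase. And how far is its barrier from the one you started with? Set against B3LYP-D3(BJ)/def2-SVP, ωB97M-V/def2-TZVP//B3LYP-D3(BJ)/def2-SVP raises the barrier, counted from the reactant at its lowest located minimum, by 7.7 kcal/mol, both in electronic energy in the gas phase.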